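In `CC/[C:9](=[N:7]\C(F)(F)F)[N:8](C)[C:1](C)=O>>CC/[C:9]([N:7](C(F)(F)F)[C:1](C)=O)=[N:8]\C` the bond to be made is C1-N7 and the bond to be broken is C1-N8. As drawn, from left to right, this step is a 1,3-shift of an acyl group between the two nitrogens of an amidine. Both bonds belong to one atom: C1 is the carbonyl carbon of an acetyl group, and it also bears a methyl group and a doubly bonded oxygen. The reactant has C9 as the central carbon of the amidine, carrying an ethyl group and joined to both nitrogens. N8 is tied to C9 by a single bond and carries a methyl group as well as the acetyl group, which gives it three bonds to carbon. N7 is tied to C9 by a double bond, and its one further substituent is a trifluoromethyl group. The nitrogen that receives the acetyl group is therefore the one bearing the three fluorines on its substituent carbon. In the product, N7 bears the acetyl group beside the trifluoromethyl group, and N8 has the methyl group as its one substituent besides C9. N8-C9 rises to a double bond, and C9-N7 drops to a single bond. In this class one molecule passes through the saddle point; its barriers here are measured from the reactant at its lowest located minimum, at B3LYP-D3(BJ)/def2-SVP, on that level's own geometries and harmonic frequencies, the gas ideal at 1 atm, 298.15 K. From electronic to Gibbs free energy a barrier adds three changes: zero-point energy, thermal enthalpy, and entropy times minus the temperature. -2.2 kcal/mol: that is the correction of this step, whose barrier is 31.0 kcal/mol in electronic energy and 28.8 kcal/mol in free energy. By itself the entropy term is -0.2 kcal/mol: on one molecule's way to the saddle point, translation and nearly all rotation stay as they were. Four in five corrections among 86 counted steps of this class fall between -2.3 kcal/mol and -0.7 kcal/mol; the median is -1.4 kcal/mol; the step told here lies inside that range. Expect a further step's barrier in free energy to be its electronic barrier less 1.4 kcal/mol, with a margin of 0.9 kcal/mol, as in at least four of five counted steps of the class. Tried on this step: 31.0 kcal/mol with 1.4 kcal/mol taken off comes to 29.6 kcal/mol; the calculation gives 28.8 kcal/mol: 0.8 kcal/mol off, inside the margin.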